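Notes to self, diazo step. What could the forecaster see? The two structures, the bonds that change, the level, the medium and what was asked. What it could not see was any number of the calculation: no length, no energy, no bond order. I should keep that in mind and read the step the way it had to, from the drawing.

The step as drawn: `C[CH:1]=[N+:5]=[N-:8].COC(OC)/[CH:2]=[CH:3]/C>>COC(OC)[C@@H:2]1[N:8]=[N:5][C@@H:1](C)[C@H:3]1C`.

As drawn, from left to right, this step is a 1,3-dipolar cycloaddition of a diazo compound to an alkene.

Partner A is `C[CH:1]=[N+:5]=[N-:8]`, which bears C1, N5 and N8, and partner B is `C/[CH:3]=[CH:2]/C(OC)OC`, which bears C2 and C3.

Reading the drawing: C1 is the carbon end of the diazo unit and carries a methyl group. N5 is the central nitrogen with the formal plus charge, and N8 is the terminal nitrogen with the formal minus charge. In the alkene, C2 carries the dimethoxymethyl group and C3 carries a methyl group. Two bonds form, C1-C3 and N8-C2, and they close a five-membered ring made of C1, N5, N8, C2 and C3. In the drawn product the two nitrogens are joined by a double bond, C1-N5 drops to a single bond, and C3-C2 drops to a single bond.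

Now the forecaster's line of thought. The forecaster reasoned that no bond would break outright, so it expected the step to release a lot of energy. The forecaster concluded that the transition state should be early, with both new bonds still long. The next question would be how the two new bonds compare. The forecaster thought that the terminal carbon of the diazo compound would be its nucleophilic end, and it reasoned that the methyl group on C1 would strengthen that character. It expected C1-C3 to be the shorter of the two forming bonds at the transition state, with N8-C2 somewhat longer. The forecaster argued that the group on C2 would pull a little electron density inductively, and it reasoned that this would suit C3 to the carbon end of the dipole and leave C2 for the nitrogen. The methyl groups on C1 and C3 were expected to keep C1-C3 somewhat longer and to raise the barrier. The forecaster judged that an alkene with a substituent on each carbon and no strong activation would be a reluctant partner, and it expected a barrier raised by that too.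

Now the calculation. The path runs in one stage, and the saddle point has a single imaginary frequency of 451i cm-1.

Start with the geometry of that saddle point. For the forming carbon-carbon bond, the optimised structure has C1-C3 at 2.23 Å at the transition state. The forecast of 2.28 Å for C1-C3 was 0.05 Å too long, which counts as a hit. For the forming nitrogen-carbon bond, the same structure has N8-C2 at 2.36 Å. The forecast of 2.42 Å for N8-C2 was 0.06 Å too long, which counts as a hit. For scale, the closed ring has C1-C3 at 1.55 Å at the product end of the path and N8-C2 at 1.49 Å. The motion across the saddle point involves both forming bonds: C1-C3 makes up 65% of the stretching of the two forming bonds in the imaginary mode, and N8-C2 makes up 35% of the stretching of the two forming bonds in the imaginary mode.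

Bond orders next, and charges are IAO charges and bond orders are Wiberg bond orders in the IAO basis, at B3LYP-D3(BJ)/def2-SVP. The two forming bonds come in as C1-C3 with a bond order of 0.35 at the transition state and N8-C2 with a bond order of 0.27. Elsewhere among the reacting atoms the structure shows C1-N5 with a bond order of 1.27, C3-C2 with a bond order of 1.56 and N5-N8 with a bond order of 2.27. Put as progress, C1-C3 stands at 36% of its change in bond order, and N8-C2 stands at 28% of its change in bond order. On average the two forming bonds stand at 32% of their change in bond order, with a synchronicity of 0.88 at the transition state. The blind forecast that the transition state would be early holds: the transition state is early.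

Two quick entries on the electrons. Charge passes between the partners: partner A has given up 0.09 e of charge at the transition state, and partner B has taken up 0.09 e of charge at the transition state. On the frontier orbitals, the gap from the HOMO of partner A to the LUMO of partner B at B3LYP-D3(BJ)/def2-SVP, 6.0 eV, is larger than the gap from the HOMO of partner B to the LUMO of partner A at B3LYP-D3(BJ)/def2-SVP, 5.7 eV.

Energies come at the end of these notes. Unless the sentence names something else, read every energy as electronic energy at ωB97M-V/def2-TZVP on geometries from B3LYP-D3(BJ)/def2-SVP in the gas phase and every barrier as measured from the complex of the two partners. For the whole step the calculation gives a reaction energy that comes to -35.5 kcal/mol in electronic energy between the minima at the two ends of the path at ωB97M-V/def2-TZVP//B3LYP-D3(BJ)/def2-SVP in the gas phase. Reaching the saddle point takes a barrier that comes to 20.9 kcal/mol in electronic energy above the complex of the two partners at ωB97M-V/def2-TZVP//B3LYP-D3(BJ)/def2-SVP in the gas phase. The blind forecast of 16.0 kcal/mol for the barrier in electronic energy above the complex of the two partners at ωB97M-V/def2-TZVP//B3LYP-D3(BJ)/def2-SVP in the gas phase was 4.9 kcal/mol too low.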